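For the step `COC(=O)[C@@]1(Br)C[C@@H:7]2[C:3](=O)[O:4][C@H:2]1[CH:1]=[CH:9]2>>O=[C:3]=[O:4].COC(=O)[C@@]1(Br)C[CH:7]=[CH:9][CH:1]=[CH:2]1`, what barrier and what reaction energy does each of three levels of theory give?

C7-C3 and C2-O4 have to break. C7-C9, C1-C2 and O4-C3 each rise to a double bond, and C9-C1 drops to a single bond. In the reactant, C7 and C2 are the two bridgeheads, linked by three bridges: C3 and O4 in the lactone bridge, C9 and C1 in the alkene bridge, and a third bridge of two saturated carbons. In that third bridge, a methylene carbon is bonded to C7, and the carbon bearing bromine and the ester group is bonded to C2. C3 and O4 leave with the carbonyl oxygen on C3 as carbon dioxide. The other two bridges remain as a six-membered ring with the double bonds C7-C9 and C1-C2.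

As drawn, from left to right, this step is a retro-Diels-Alder loss of carbon dioxide from the bicyclic adduct of a 2-pyrone and an alkene.

The saddle point and the minima on both sides were optimised at B3LYP-D3(BJ)/def2-SVP, and the other two levels are single points on those structures. How high does the saddle point stand above the reactant at each level? What does each change of level do to that barrier? What energy separates the two sides of the step?

What follows is electronic energy at B3LYP-D3(BJ)/def2-SVP in the gas phase wherever nothing else is named, with each barrier counted from the reactant at its lowest located minimum. Take the other two levels in turn. In the first case, with B3LYP-D3(BJ)/def2-SVP as the reference, M06-2X/6-31G(d)//B3LYP-D3(BJ)/def2-SVP gives a barrier, counted from the reactant at its lowest located minimum, that is 9.6 kcal/mol higher, in electronic energy in the gas phase. In the second case, with B3LYP-D3(BJ)/def2-SVP as the reference, PBE0-D3(BJ)/def2-TZVP//B3LYP-D3(BJ)/def2-SVP gives a barrier, counted from the reactant at its lowest located minimum, that is 3.6 kcal/mol higher, in electronic energy in the gas phase.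

As for the height of the saddle point itself, one set of structures, the saddle point and the minima on both sides as optimised at B3LYP-D3(BJ)/def2-SVP, gives a barrier in electronic energy above the reactant at its lowest located minimum in the gas phase of 34.5 kcal/mol at B3LYP-D3(BJ)/def2-SVP, 44.1 kcal/mol at M06-2X/6-31G(d) and 38.1 kcal/mol at PBE0-D3(BJ)/def2-TZVP.

Now the two sides of the step, with carbon dioxide and the six-membered ring apart from each other. The step comes out with a reaction energy of -7.6 kcal/mol in electronic energy between the separate, relaxed molecules of the two sides at B3LYP-D3(BJ)/def2-SVP in the gas phase. The next single point yields a reaction energy of -0.4 kcal/mol in electronic energy between the separate, relaxed molecules of the two sides at M06-2X/6-31G(d)//B3LYP-D3(BJ)/def2-SVP in the gas phase. The remaining one yields a reaction energy of -4.4 kcal/mol in electronic energy between the separate, relaxed molecules of the two sides at PBE0-D3(BJ)/def2-TZVP//B3LYP-D3(BJ)/def2-SVP in the gas phase.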